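The drawn structures set the case: `c1(C(c2cc(OC)c(OC)c(OC)c2)=O)n[nH]c2c(c(OC)ccc21)[C:1]#[CH:8].[N-:6]=[N+:3]=[N:4]c1ccc(cc1)OC>>c12c(c(-[c:1]3[cH:8][n:4](-c4ccc(OC)cc4)[n:3][n:6]3)c(OC)cc1)[nH]nc2C(=O)c1cc(c(c(c1)OC)OC)OC`. On the left, the substrate carries a terminal alkyne, C1 triply bonded to C8, and C1 is attached to the benzene ring of an indazole. That benzene ring also bears a methoxy group, and the other ring of the indazole holds a ketone joined to a trimethoxyphenyl ring. The anisyl azide has the chain N4, N3, N6, with N4 on the methoxyphenyl ring. On the right, the product holds a five-membered triazole ring. The new bonds C8-N4 and C1-N6 close that ring.

The reaction is a cycloaddition of an azide to a terminal alkyne that gives the 1,4-triazole.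

The forecaster was given the drawings, the bonds that change, the method and the questions, and no number. The forecaster reasoned that the barrier would come mainly from distorting the reactants. The azide would have to bend away from linearity, and the alkyne would have to bend at both carbons. The forecaster judged that neither partner was strongly activated. The anisyl group should make the azide slightly electron-rich, and the ketone-bearing indazole should polarise the alkyne only modestly. The neighbouring methoxy group should offset part of that influence. The forecaster expected dispersion contact between the two large aromatic partners to lower the electronic barrier somewhat. The forecaster concluded that the barrier should sit a little below that of the smallest azide and alkyne pairs.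

The forecaster pictured a mildly asynchronous transition state. The forecaster judged C1 to be hemmed in by the ortho methoxy group and the ring-fusion side of the indazole. C1 should also be able to carry developing charge through its aryl substituent. The unhindered terminal carbon C8 should therefore bond more readily, so C8-N4 was expected to be the more advanced bond and C1-N6 the less advanced one.

The source of the energies and coordinates is OrbMol v2, which is a neural network potential. The potential imitates ωB97M-V with def2-TZVPD. Geometries and energies both include a correction from a small network trained on related steps at the potential's target DFT level. The scale is gas-phase electronic energy, from the separated molecules.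

For the step as drawn, the computation finds a barrier that comes to 20.3 kcal/mol. The blind guess of 18.0 kcal/mol for the barrier turned out 2.3 kcal/mol too low. The two sides differ by a -77.8 kcal/mol reaction energy between the isolated, relaxed molecules of both sides. The path began from one starting conformer.

GFN2-xTB gave both the charges and the Wiberg bond orders. The computed saddle point shows a C8-N4 bond order of 0.23 in the transition state and a C1-N6 bond order of 0.22. The same saddle point has a C8-C1 bond order of 2.55, an N4-N3 bond order of 1.46 and an N3-N6 bond order of 2.08.

Distance offers another measure, with C8-N4 at 1.35 Å at the product end of the path and a C1-N6 distance of 1.37 Å at the end of the path. The saddle point itself has C8-N4 of length 2.13 Å at the transition state. The guess of 2.13 Å for C8-N4 was right to the printed digit. The other forming bond shows C1-N6 measuring 2.25 Å in the transition structure. The forecast of 2.25 Å for C1-N6 was right to the printed digit.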